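`C/[N+:7]([CH2-:5])=[CH:6]\[C:4](C)=O.CS[C:3]#[CH:1]`

Both reactions start from the same molecule, `C/[N+:7]([CH2-:5])=[CH:6]\[C:4](C)=O`, with an acetyl group on C6, a methyl group on N7 and a methylene end at C5. Both also bring it a terminal alkyne, with a hydrogen on C1. Drawn for the methylthio member, the reaction is `C/[N+:7]([CH2-:5])=[CH:6]\[C:4](C)=O.CS[C:3]#[CH:1]>>CS[C:3]1=[CH:1][C@H:6]([C:4](C)=O)[N:7](C)[CH2:5]1`. The bonds that form are the same in each: C6-C1 and C5-C3. The product `CSC1=C[C@H](C(C)=O)N(C)C1` carries a five-membered ring, and the triple bond of the alkyne stands there as a double bond, the C6-N7 double bond as a single bond.

One thing differs, the group on C3: the methylthio member has `CS[C:3]#[CH:1]` as its alkyne, the trifluoromethyl member `FC(F)(F)[C:3]#[CH:1]`. C3 is one of the atoms that takes on a new bond. The change sits on a reacting atom, then, and the group is attached right where C5-C3 has to form.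

What has to be known before anything is said about this swap? How high does each barrier stand, what happens at each transition state, and where does each reaction end? Each question gets its own answer, in turn.

The barrier comes up for inspection now. A convention has to be fixed before any energy means anything: what follows is electronic energy at ωB97M-V/def2-TZVP on geometries from B3LYP-D3(BJ)/def2-SVP in the gas phase, with each barrier counted from the separated molecules, wherever nothing else is named. In the calculation, from the trifluoromethyl member to the methylthio member the barrier in electronic energy above the separated molecules at ωB97M-V/def2-TZVP//B3LYP-D3(BJ)/def2-SVP in the gas phase goes up by 3.0 kcal/mol, from -1.6 kcal/mol to 1.4 kcal/mol. Does the comparison stand at the level that supplied the geometries? The barrier in electronic energy above the separated molecules at B3LYP-D3(BJ)/def2-SVP in the gas phase for the trifluoromethyl member, -4.4 kcal/mol, is lower than that for the methylthio member, -1.3 kcal/mol.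

Now the transition states, and the terms for them: by bond order is meant the Wiberg bond order in the IAO basis, by charge the IAO charge, at B3LYP-D3(BJ)/def2-SVP. Where on the path do they stand? The transition state is early in both members.

The group sits on C3, and the new bond at C3 is C5-C3. Has that bond run ahead of C6-C1 in either member? At the transition state of the trifluoromethyl member, C5-C3 and C6-C1 are about equally far along, and C6-C1 and C5-C3 are about equally far along at the transition state of the methylthio member. Laid next to each other, the two members are about the same in the share of its change in bond order that C6-C1 has made, the share of its change in bond order that C5-C3 has made, the charge on C6 and the charge on C5, all at the transition state.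

Where does each reaction end? The reaction energy in electronic energy between the separate, relaxed molecules of the two sides at ωB97M-V/def2-TZVP//B3LYP-D3(BJ)/def2-SVP in the gas phase for the methylthio member, -77.8 kcal/mol, is higher than that for the trifluoromethyl member, -82.7 kcal/mol.

That leaves the two alkyne carbons themselves. What charge stands on C3, the carbon that carries the group, at each transition state? The charge on C3 at the transition state of the trifluoromethyl member, -0.14 e, is more positive than that at the transition state of the methylthio member, -0.24 e. And on C1, the carbon at the hydrogen end? The charge on C1 at the transition state of the methylthio member, -0.27 e, is more negative than that at the transition state of the trifluoromethyl member, -0.18 e.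

Does the charge on C1 at the transition state go along with the barrier in this pair?

In this pair the lower barrier in electronic energy above the separated molecules at ωB97M-V/def2-TZVP//B3LYP-D3(BJ)/def2-SVP in the gas phase goes with the less negative charge on C1 at the transition state.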